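`FC(F)(F)OC[C@@:5]1([Cl:2])[N:4]=[N:7]1>>FC(F)(F)OC[C:5][Cl:2].[N:4]#[N:7]`

`N#CCC[C@:5]1([Cl:2])[N:4]=[N:7]1>>N#CCC[C:5][Cl:2].[N:4]#[N:7]`

Each of the two reactions drawn here, read from left to right, is a loss of dinitrogen from a diazirine to a carbene.

One group is swapped between these two substrates: the trifluoromethoxy member carries a trifluoromethoxy group at the spot where the cyanomethyl member carries a cyanomethyl group. The rest of the drawing is shared. Each starting molecule is built on a three-membered ring of C5, N4 and N7, with a double bond between N4 and N7. C5 is the ring's one carbon, and outside the ring it holds the chlorine Cl2 and a methylene carbon. The swapped group hangs on that methylene carbon, so it stands one carbon away from C5 and outside the ring. In the trifluoromethoxy member an oxygen makes the link, and the three fluorines sit on the carbon beyond it. In the cyanomethyl member a second methylene makes the link, and a cyano group ends the chain. In both reactions C5-N4 and C5-N7 break, so the ring opens. N4-N7 rises to a triple bond, and that pair of atoms departs as dinitrogen. The other product is the carbene: C5 with two bonds left, one to Cl2 and one to the methylene carbon, which still carries the swapped group.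

A barrier means, for both members, the height above the reactant at its lowest located minimum; which barrier is the lower is said only for gaps over 1.0 kcal/mol; no structure is optimised anew for the other kind of energy: geometries and harmonic frequencies are those of B3LYP-D3(BJ)/def2-SVP; the barriers are told at B3LYP-D3(BJ)/def2-SVP, in the gas phase, all of them; for the free energies every molecule counts as an ideal gas at 1 atm and 298.15 K.

In electronic energy the barrier is 31.8 kcal/mol for the trifluoromethoxy member and 33.4 kcal/mol for the cyanomethyl member; the gap is 1.6 kcal/mol, and the lower barrier is the trifluoromethoxy member's.

The trifluoromethoxy member comes to a barrier of 30.1 kcal/mol in free energy, the cyanomethyl member to one of 31.0 kcal/mol: 0.9 kcal/mol apart, and so too close to call.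

The trifluoromethoxy member's barrier moves by -1.7 kcal/mol from electronic energy to free energy, the cyanomethyl member's by -2.4 kcal/mol; the cyanomethyl member's barrier less the trifluoromethoxy member's makes a gap of +1.6 kcal/mol before the change and of +0.9 kcal/mol after, a move of 0.7 kcal/mol.

For the 102 pairs counted in this class, which 78 reactions make up, 2.3 kcal/mol is the median size of a barrier's move and 0.5 kcal/mol that of a gap's; eight of ten gaps move by 1.2 kcal/mol or less; where the gap is called in electronic energy, in 60 pairs, the order holds in free energy in 50, turns in none and is too close to call in 10; this pair is one of those counted.

Turning to a further pair of the class, take the gap in electronic energy as the estimate of the gap in free energy, usually to within 1.2 kcal/mol; a barrier by itself moves by 2.3 kcal/mol in the median, at least twice as far as a gap (0.5 kcal/mol); the 1.2 kcal/mol comes from the spread of the gaps' moves and holds nothing of the error of the harmonic treatment.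

This pair's own move of the gap, 0.7 kcal/mol, lies within the 1.2 kcal/mol of eight in ten; the trifluoromethoxy member has the lower barrier in electronic energy; in free energy the two are too close to call.

How often such an estimate holds was counted on some computed cases of the class; for further cases it may hold less often.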